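A: Start with the drawn amides. In `[CH3:9][CH2:5][NH:6][C:3](C)=[O:7]` the nitrogen N6 carries an ethyl group, with C5 bonded to N6 and C9 at the end of the chain holding H9. In `C[CH2:9][CH2:5][NH:6][C:3](C)=[O:7]` C9 carries a methyl group in the place of a hydrogen.

B: What has to happen to those atoms?

A: O7-H9 forms, C9-H9 breaks and C5-N6 breaks. C9-C5 rises to a double bond, N6-C3 rises to a double bond and C3-O7 drops to a single bond. The reacting atoms form a ring of six atoms at the transition state. The products are `[H]/N=C(\C)O` with `C=C` from the hydrogen member and `C=CC` from the methyl member.

B: The methyl group stands directly on C9, an atom that gives up H9. What would one expect from that?

A: The forecaster reasoned that the methyl group would stabilise the developing double bond. It reasoned that the methyl group would also donate electron density to C9, but it mistook C9 for the partly cationic carbon, which in such an elimination is C5, the carbon that loses N6. It thought that a secondary C9-H9 bond would stretch more easily. The forecaster expected the methyl member to have the lower barrier. It also expected a definite gap between the two barriers.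

B: And the barriers?

A: Energies are given in electronic energy at ωB97M-V/def2-TZVP//B3LYP-D3(BJ)/def2-SVP in the gas phase, unless something else is named, and a barrier is counted from the minimum at the reactant end of the path. On the direction, the blind forecast that the methyl member would have the lower barrier does not hold: the barrier in electronic energy above the minimum at the reactant end of the path at ωB97M-V/def2-TZVP//B3LYP-D3(BJ)/def2-SVP in the gas phase for the hydrogen member, 63.0 kcal/mol, is lower than that for the methyl member, 64.5 kcal/mol. The blind forecast of 2.5 kcal/mol for the gap by which the methyl member would lie below the other, both barriers taken in electronic energy above the minimum at the reactant end of the path at ωB97M-V/def2-TZVP//B3LYP-D3(BJ)/def2-SVP in the gas phase, came out 4.0 kcal/mol too large.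

B: Read from the hydrogen member to the methyl member, what separates them?

A: Put as a difference, the barrier in electronic energy above the minimum at the reactant end of the path at ωB97M-V/def2-TZVP//B3LYP-D3(BJ)/def2-SVP in the gas phase of the methyl member lies 1.5 kcal/mol above that of the hydrogen member.

B: Now the transition states. The group sits on C9, and the bond to look at is C9-H9. How long is it?

A: C9-H9 at the transition state of the methyl member, 1.44 Å, is shorter than that bond at the transition state of the hydrogen member, 1.48 Å.

B: And the other two bonds that form or break?

A: The hydrogen member shows 1.15 Å for O7-H9 and 1.48 Å for C9-H9 and 1.97 Å for C5-N6 at the transition state of the hydrogen member. The methyl member shows 1.18 Å for O7-H9 and 1.44 Å for C9-H9 and 1.98 Å for C5-N6 at the transition state of the methyl member.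

B: How do the two members stand on progress?

A: By bond order is meant the Wiberg bond order in the IAO basis, at B3LYP-D3(BJ)/def2-SVP. The two members are about the same in the O7-H9 distance, the C5-N6 distance, the mean share of their change in bond order that the three forming and breaking bonds have made and the synchronicity, all at the transition state.

B: Within each member, how do the two bonds to H9 stand against each other?

A: At the transition state of the hydrogen member, C9-H9 and O7-H9 are about equally far along, and C9-H9 and O7-H9 are about equally far along at the transition state of the methyl member.

B: Where does the step end?

A: The reaction energy in electronic energy between the minima at the two ends of the path at ωB97M-V/def2-TZVP//B3LYP-D3(BJ)/def2-SVP in the gas phase for the methyl member, 27.0 kcal/mol, is lower than that for the hydrogen member, 30.4 kcal/mol.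

B: Is there a second pair of barriers to set beside these?

A: The hydrogen member has a barrier for the hydrogen member of 60.4 kcal/mol in electronic energy above the minimum at the reactant end of the path at B3LYP-D3(BJ)/def2-SVP in the gas phase. The methyl member has a barrier for the methyl member of 61.7 kcal/mol in electronic energy above the minimum at the reactant end of the path at B3LYP-D3(BJ)/def2-SVP in the gas phase.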